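`CO[c:1]1o[cH:4][cH:9][cH:7]1.Fc1cccc([CH:3]=[O:8])c1`

The two reactions share one partner, the aldehyde `O=Cc1cccc(F)c1`, and differ in the group on C1 of the five-membered ring: a methoxy group in `COc1ccco1` and a bromine atom in `Brc1ccco1`. For the methoxy member the reaction is drawn as `CO[c:1]1o[cH:4][cH:9][cH:7]1.Fc1cccc([CH:3]=[O:8])c1>>CO[C@:1]12O[C@H:4]([CH:9]=[CH:7]1)[O:8][C@@H:3]2c1cccc(F)c1`. Two bonds form: C1-C3 joins the ring carbon to the carbonyl carbon, and C4-O8 joins the far ring carbon to the carbonyl oxygen. C7-C9 rises to a double bond and C3-O8 drops to a single bond. The varied group therefore sits directly on an atom that gains a bond, and the ring oxygen is its neighbour.

From the structures, one would expect electrons to flow from the furan ring to the carbonyl group. A methoxy group on C1 should act as a strong donor and make the ring a better nucleophile toward C3. The forecaster expected the extra oxygen on C1 to stabilise the doubly oxygenated centre of the product. Bromine on C1 should withdraw electrons and give them back only weakly. The forecaster argued that the bridgehead carbon-bromine bond would offer no comparable stabilisation. The forecaster concluded that the methoxy member would have the lower barrier, and it guessed a size for the gap.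

Unless something else is named, barriers are counted from the separated molecules and given in electronic energy, in the gas phase, at ωB97M-V/def2-TZVP//B3LYP-D3(BJ)/def2-SVP. On the direction of the effect, the blind forecast that the methoxy member would have the lower barrier does not hold: the barrier in electronic energy above the separated molecules at ωB97M-V/def2-TZVP//B3LYP-D3(BJ)/def2-SVP in the gas phase for the methoxy member, 24.2 kcal/mol, is higher than that for the bromo member, 22.9 kcal/mol. Set side by side, the barrier in electronic energy above the separated molecules at ωB97M-V/def2-TZVP//B3LYP-D3(BJ)/def2-SVP in the gas phase of the bromo member lies 1.3 kcal/mol below that of the methoxy member. As for the size, the blind forecast of 3.0 kcal/mol for the gap by which the methoxy member would lie below the other, both barriers taken in electronic energy above the separated molecules at ωB97M-V/def2-TZVP//B3LYP-D3(BJ)/def2-SVP in the gas phase, came out 4.3 kcal/mol too large.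

At the transition state of each member the reacting atoms form a ring of six atoms, in an endo arrangement. C1-C3 ends on the carbon that carries the varied group, and C4-O8 ends on the far ring carbon. By bond order is meant the Wiberg bond order in the IAO basis, at B3LYP-D3(BJ)/def2-SVP. For these two bonds and the evenness of their change, the two members are about the same in the C1-C3 distance, the C4-O8 distance, the mean share of their change in bond order that the two forming bonds have made and the synchronicity, all at the transition state. Along the path, the transition state is central in both members.

In both products C1 is a bridgehead carbon, bonded to the bridging oxygen, to C3, to C7 and to the varied group. For the end of the step, the reaction energy in electronic energy between the separate, relaxed molecules of the two sides at ωB97M-V/def2-TZVP//B3LYP-D3(BJ)/def2-SVP in the gas phase for the methoxy member, -0.4 kcal/mol, is lower than that for the bromo member, 0.8 kcal/mol. A second pair of barriers comes from the functional of the geometries themselves: the barrier in electronic energy above the separated molecules at B3LYP-D3(BJ)/def2-SVP in the gas phase for the methoxy member, 22.7 kcal/mol, and that for the bromo member, 22.3 kcal/mol, are about the same.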